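Groups at the reacting atoms, read off the drawing: `CO[C:2]1=[CH:9][C@@H:8]2[C:11](=O)[O:5][C@H:6]1[CH:4]=[C:3]2C(F)(F)F>>O=[C:11]=[O:5].CO[c:2]1[cH:6][cH:4][c:3](C(F)(F)F)[cH:8][cH:9]1`. The step drawn here, read from left to right, is a retro-Diels-Alder loss of carbon dioxide from the bicyclic adduct of a 2-pyrone and an alkyne. C8 and C6 are the bridgeheads of the reactant, and each carries one hydrogen. C8 is bonded to the carbonyl carbon C11, and C6 is bonded to the ring oxygen O5. C11 and O5 are bonded to each other, and this cyclic ester link forms one of three bridges between C8 and C6. Besides C11, C8 has two carbon neighbours. One is C3, which bears the trifluoromethyl group and is double-bonded to C4, and C4 is bonded to C6. The other is C9, which is double-bonded to C2, and C2 bears the methoxy group and is bonded to C6. The product side holds two separate molecules. One is carbon dioxide, built from C11, O5 and the old carbonyl oxygen. The other is a benzene ring of six carbons with a methoxy group and a trifluoromethyl group para to each other. C8-C11 breaks, and C6-O5 breaks. No bond is new between atoms that were apart in the reactant. O5-C11 rises to a double bond. C8-C3, C8-C9, C4-C6 and C6-C2, each drawn single in the reactant, gain double-bond character as bonds of the benzene ring. C3-C4 and C9-C2, drawn double in the reactant, stand in that ring as well. The energies are electronic, in the gas phase; a reaction energy is the difference between the separate, relaxed molecules of the two sides; the geometries come from B3LYP-D3(BJ)/def2-SVP and stay the same at both levels. This step's reaction energy is -47.5 kcal/mol at B3LYP-D3(BJ)/def2-SVP and -43.9 kcal/mol at ωB97M-V/def2-TZVP: the reaction energy shifts by +3.6 kcal/mol. Over 367 counted steps of this class, the same change of level shifts the reaction energy by +3.6 kcal/mol in the median, by +3.0 kcal/mol to +4.4 kcal/mol in eight of ten; among those counted, this step lies inside that span. As to a further step of the class, add 3.6 kcal/mol to the value at B3LYP-D3(BJ)/def2-SVP, and the result estimates that step's reaction energy at ωB97M-V/def2-TZVP, allowing 0.8 kcal/mol, that span's farthest reach from its median; what the margin covers is the shift's spread among the counted steps, not the error of either level. Worked on this step, -47.5 kcal/mol plus 3.6 kcal/mol makes -43.9 kcal/mol: the value at ωB97M-V/def2-TZVP, to the tenth.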